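Bonds to make and break in `C[Se@@:5](=[O:8])[CH2:9]/[CH:2]=[CH:6]/c1ccoc1>>C[Se:5][O:8][C@@H:6](c1ccoc1)[CH:2]=[CH2:9]`: C6-O8 has to form and C9-Se5 has to break. As drawn, from left to right, this step is a [2,3]-sigmatropic rearrangement of an allylic sulfoxide or selenoxide (the Mislow-Evans type). The reactant is a selenoxide, and I want its atoms straight. Se5 carries three groups as drawn: a methyl group, which has no label and stands outside the bond changes; the oxygen O8, on a double bond; and the methylene carbon C9. Se5 is drawn with a defined configuration. From C9 the chain runs on to C2, and C2 and C6 share a double bond, with C9 on C2 and the furan ring on C6 drawn trans across it. C2 and C6 bear one hydrogen each, and C9 bears two. The furan ring holds one oxygen and is joined to C6 through a ring carbon that is not bonded to that oxygen, and none of its bonds stands among those that change. Counting along the chain from Se5, C9 is the carbon that holds the selenium and C6 is the third carbon, the one that takes O8. Three further bonds change their order: C2-C9 rises to a double bond, C6-C2 drops to a single bond, and Se5-O8 drops to a single bond. At the saddle point the reacting atoms form a ring of five atoms: Se5, O8, C6, C2 and C9. New in the product: O8 links Se5 to C6 through single bonds, Se5 bears the methyl group and O8, C6 is a stereocentre bearing hydrogen, the furan ring, O8 and C2, and C2 and C9 make up a vinyl group with C9 as its methylene end. The geometries come from B3LYP-D3(BJ)/def2-SVP; the barriers, electronic energies in the gas phase, count from the reactant at its lowest located minimum. +2.4 kcal/mol: by so much this step's barrier moves from B3LYP-D3(BJ)/def2-SVP, 8.5 kcal/mol, to B3LYP-D3(BJ)/def2-TZVP, 10.9 kcal/mol. For that change the class's median is +5.9 kcal/mol over 99 steps computed alike; eight of ten lie between +2.4 kcal/mol and +7.2 kcal/mol; this step lies at the lower edge of that span. A next step of this class computed alike: its barrier at B3LYP-D3(BJ)/def2-SVP plus the class's median, give or take 3.5 kcal/mol, is what to expect at B3LYP-D3(BJ)/def2-TZVP: it held in eight of ten or more of these steps. This step's own sum, 14.4 kcal/mol, misses its barrier at B3LYP-D3(BJ)/def2-TZVP by 3.5 kcal/mol: within the allowance; taken as it is, the barrier at B3LYP-D3(BJ)/def2-SVP misses that at B3LYP-D3(BJ)/def2-TZVP by 2.4 kcal/mol; this step is one of the 99 steps counted.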